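`Cc1n[cH:2][cH:9][o:8]1`

Two bonds carry this step. C2-H9 forms. C9-H9 breaks. H9 leaves one ring carbon and lands on the neighbouring one.

Let me look at the reactant, `Cc1n[cH:2][cH:9][o:8]1`. It is a five-membered ring with a methyl group on the carbon between nitrogen and O8. C9 bears H9 and is bonded to O8. C2 is bonded to C9 and to the ring nitrogen, and it already has a hydrogen of its own.

Now the product, `CC1=N[CH2:2][C-:9]=[O+:8]1`. C2 is a methylene carbon. C9 has no hydrogen at all and is drawn with a negative formal charge. O8 is drawn with a positive formal charge. C9-O8 rises to a double bond as drawn, and C2-C9 drops to a single bond. The five-membered ring stays closed, and the methyl group is untouched.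

I commit to the picture of the crossing. H9 has to be held between C9 and C2 while it moves. At the saddle point H9, C2 and C9 make a three-membered ring of reacting atoms. O8 is the labelled atom outside that ring, and the changing bond C9-O8 lies outside it too.

The whole step in one line is `Cc1n[cH:2][cH:9][o:8]1>>CC1=N[CH2:2][C-:9]=[O+:8]1`.

The saddle point and the minima on both sides of it were optimised at B3LYP-D3(BJ)/def2-SVP. Every other level is a single point on those geometries.

What is open? How high is the barrier for moving H9 across? By how much does that number differ when the same structures are evaluated at each of the other levels? Which way does each shift go?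

I need a convention here, and I fix it now: energies are given in electronic energy at B3LYP-D3(BJ)/def2-SVP in the gas phase, unless something else is named, and a barrier is counted from the minimum at the reactant end of the path.

Shifts come next, level by level. I start with the level that keeps the basis set of the geometry: going from B3LYP-D3(BJ)/def2-SVP to B3LYP/def2-SVP//B3LYP-D3(BJ)/def2-SVP, in electronic energy in the gas phase, moves the barrier, counted from the minimum at the reactant end of the path, by 0.0 kcal/mol, which counts as about the same.

Next level on the same structures: going from B3LYP-D3(BJ)/def2-SVP to M06-2X/def2-TZVP//B3LYP-D3(BJ)/def2-SVP, in electronic energy in the gas phase, lowers the barrier, counted from the minimum at the reactant end of the path, by 2.5 kcal/mol.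

One level is left to check: going from B3LYP-D3(BJ)/def2-SVP to ωB97M-V/def2-TZVP//B3LYP-D3(BJ)/def2-SVP, in electronic energy in the gas phase, lowers the barrier, counted from the minimum at the reactant end of the path, by 4.6 kcal/mol.

Now the barriers themselves, in the same order of levels. For H9 crossing from C9 to C2, with the saddle point and the minima on both sides kept as optimised at B3LYP-D3(BJ)/def2-SVP, the barrier in electronic energy above the minimum at the reactant end of the path in the gas phase comes to 68.9 kcal/mol at B3LYP-D3(BJ)/def2-SVP, 68.9 kcal/mol at B3LYP/def2-SVP, 66.4 kcal/mol at M06-2X/def2-TZVP and 64.2 kcal/mol at ωB97M-V/def2-TZVP.

The reaction energies get their own look, again level by level. At the geometry's own level the calculation finds a reaction energy of 56.3 kcal/mol in electronic energy between the minima at the two ends of the path at B3LYP-D3(BJ)/def2-SVP in the gas phase.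

Then comes a reaction energy of 56.5 kcal/mol in electronic energy between the minima at the two ends of the path at B3LYP/def2-SVP//B3LYP-D3(BJ)/def2-SVP in the gas phase.

The third evaluation yields a reaction energy of 54.9 kcal/mol in electronic energy between the minima at the two ends of the path at M06-2X/def2-TZVP//B3LYP-D3(BJ)/def2-SVP in the gas phase.

The remaining single points put the step at a reaction energy of 52.2 kcal/mol in electronic energy between the minima at the two ends of the path at ωB97M-V/def2-TZVP//B3LYP-D3(BJ)/def2-SVP in the gas phase.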